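Student: One saddle point can be quoted as several different barriers, so what is the barrier of this step?

Tutor: Let us take it slowly and begin with the drawing, `Cc1cc(F)c[n:5]c1.CC(C)[C:3](=[O:6])[O:8][OH:9]>>Cc1cc(F)c[n+:5]([O-:9])c1.CC(C)[C:3]([OH:6])=[O:8]`. On the left, N5 is a ring nitrogen with no substituent of its own. The two ring carbons beside it carry hydrogen only, and the fluorine and the methyl group sit on the next ring carbons, one on each side. In the second molecule an isopropyl group stands on C3. That carbon also holds O6 by a double bond and O8 by a single bond, and O8 is joined to O9, which carries H9.

The step drawn here, read from left to right, is an oxidation of a pyridine at nitrogen to its N-oxide by a peracid.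

Comparing the two sides, N5-O9 and H9-O6 form, while O9-H9 and O9-O8 break. C3-O6 drops to a single bond, and O8-C3 rises to a double bond.

What might one say before any calculation? The forecaster reasoned that N5 attacks O9 as the nucleophile. It thought the step should be accessible because no charged intermediate would form. The methyl group should make the nitrogen lone pair more available, and the fluorine should make it less available. The forecaster judged that the fluorine should dominate somewhat, and it expected the barrier to go up a little. The isopropyl group should have little effect on O9. The forecaster reasoned that the oxygen-oxygen bond is weak and that the bonds formed are stronger, so the step should run downhill.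

Now we need a convention for the count. Energies are given in electronic energy at ωB97M-V/def2-TZVP//B3LYP-D3(BJ)/def2-SVP in the gas phase and a barrier is counted from the separated molecules, unless something else is named. For our step the calculation gives a barrier of 24.0 kcal/mol above the separated molecules, in electronic energy at ωB97M-V/def2-TZVP//B3LYP-D3(BJ)/def2-SVP in the gas phase. The blind forecast of 15.0 kcal/mol for the barrier in electronic energy above the separated molecules at ωB97M-V/def2-TZVP//B3LYP-D3(BJ)/def2-SVP in the gas phase was 9.0 kcal/mol too low.

Where else can the count of this climb begin? The same saddle point also has a barrier of 32.5 kcal/mol above the complex of the two partners, in electronic energy at ωB97M-V/def2-TZVP//B3LYP-D3(BJ)/def2-SVP in the gas phase.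

How far apart do the two zeros lie at the level of the geometry? Counted from the complex of the two partners the barrier in electronic energy at B3LYP-D3(BJ)/def2-SVP in the gas phase is 13.4 kcal/mol higher than counted from the separated molecules. One caution: in a basis of this size each partner borrows the other's basis functions once the two are close, which lowers the complex and the transition state by a few kcal/mol against the separated molecules (basis-set superposition).

Let us now keep the structures fixed and change only the method applied to them. With the saddle point and the minima on both sides kept as optimised at B3LYP-D3(BJ)/def2-SVP, the barrier in electronic energy above the separated molecules in the gas phase comes to 13.2 kcal/mol at B3LYP-D3(BJ)/def2-SVP, 26.4 kcal/mol at M06-2X/6-31G(d), 16.7 kcal/mol at PBE0-D3(BJ)/def2-SVP, 21.2 kcal/mol at ωB97X-D/6-311+G(d,p) and 24.0 kcal/mol at ωB97M-V/def2-TZVP.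

Each method can also be set against the one that made the geometries. First, in electronic energy in the gas phase, the change from B3LYP-D3(BJ)/def2-SVP to M06-2X/6-31G(d)//B3LYP-D3(BJ)/def2-SVP raises the barrier, counted from the separated molecules, by 13.2 kcal/mol. Next, in electronic energy in the gas phase, the change from B3LYP-D3(BJ)/def2-SVP to PBE0-D3(BJ)/def2-SVP//B3LYP-D3(BJ)/def2-SVP raises the barrier, counted from the separated molecules, by 3.5 kcal/mol. The third case is this: in electronic energy in the gas phase, the change from B3LYP-D3(BJ)/def2-SVP to ωB97X-D/6-311+G(d,p)//B3LYP-D3(BJ)/def2-SVP raises the barrier, counted from the separated molecules, by 8.0 kcal/mol.

The medium comes last, with two continuum models for each of two solvents. At B3LYP-D3(BJ)/def2-SVP, in electronic energy, a conductor-like polarizable continuum model of acetonitrile in place of the gas phase lowers the barrier, counted from the separated molecules, by 5.0 kcal/mol. At B3LYP-D3(BJ)/def2-SVP, in electronic energy, the SMD (solvation model based on density) continuum model of acetonitrile in place of the gas phase lowers the barrier, counted from the separated molecules, by 3.7 kcal/mol. Turning to the second solvent, at B3LYP-D3(BJ)/def2-SVP, in electronic energy, a conductor-like polarizable continuum model of toluene in place of the gas phase lowers the barrier, counted from the separated molecules, by 2.6 kcal/mol. At B3LYP-D3(BJ)/def2-SVP, in electronic energy, the SMD (solvation model based on density) continuum model of toluene in place of the gas phase lowers the barrier, counted from the separated molecules, by 2.0 kcal/mol.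

Finally, where does the step lead? The path has a reaction energy that comes to -28.4 kcal/mol between the minima at the two ends of the path, in electronic energy at B3LYP-D3(BJ)/def2-SVP in the gas phase. It also shows a reaction energy that comes to -26.0 kcal/mol between the minima at the two ends of the path, in electronic energy at ωB97M-V/def2-TZVP//B3LYP-D3(BJ)/def2-SVP in the gas phase. The step has a reaction energy that comes to -20.8 kcal/mol between the separate, relaxed molecules of the two sides, in electronic energy at ωB97M-V/def2-TZVP//B3LYP-D3(BJ)/def2-SVP in the gas phase. The blind forecast of -40.0 kcal/mol for the reaction energy in electronic energy between the separate, relaxed molecules of the two sides at ωB97M-V/def2-TZVP//B3LYP-D3(BJ)/def2-SVP in the gas phase was 19.2 kcal/mol too low.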